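`C=[C:6](C/[C:9](O)=[CH:1]\N)[CH:2]=O`

A hydroxyl group sits on C9 and an amino group on C1, the two ends of a carbon-carbon double bond, in the step `C=[C:6](C/[C:9](O)=[CH:1]\N)[CH:2]=O>>C=[C:6]1C[C:9]1(O)[CH:1](N)[CH:2]=O`. What is called its class here: steps of two public data sets, computed anew, whose bonds form, break and change in order between the same elements and in the same pattern as this one's.

What else stands at the reacting atoms of the reactant? C1 carries one hydrogen beside its amino group. C9 is joined through a methylene group in the chain to C6. C6 carries a terminal methylene by a double bond, and it also carries C2, the carbon of an aldehyde group. The reactant is an open chain with no ring: one end is the double bond with its hydroxyl and amino groups, the other end is the aldehyde group on its methylene-bearing carbon.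

Which bonds change? Two bonds form and one breaks. C9-C6 forms, a new bond between two carbons that the chain methylene group links. C2-C1 forms and C6-C2 breaks, so the aldehyde carbon passes from C6 to C1. C9-C1 drops to a single bond. All of these bonds join carbon to carbon. No hydrogen moves, and the oxygen and nitrogen atoms keep their carbons.

What shape do the reacting atoms take on the way? At the saddle point C1, C2, C6 and C9 form a ring of four atoms.

What is new in the product `C=[C:6]1C[C:9]1(O)[CH:1](N)[CH:2]=O`? It has a three-membered ring of C6, C9 and the chain methylene carbon. C6 keeps its terminal methylene as a double bond outside the ring. C9 now bears the hydroxyl group and C1, and C1 bears the amino group, a hydrogen and the aldehyde group.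

Counted from the minimum at the reactant end of the path: electronic energies, gas phase, geometries from B3LYP-D3(BJ)/def2-SVP throughout.

74.3 kcal/mol at B3LYP/def2-SVP, 74.4 kcal/mol at B3LYP-D3(BJ)/def2-SVP: this step's barrier moves by +0.1 kcal/mol between the two.

The class's own record, 256 steps computed alike: a median move of -0.5 kcal/mol, eight of ten from -1.8 kcal/mol to +0.2 kcal/mol: this step lies inside that span.

Between B3LYP/def2-SVP and B3LYP-D3(BJ)/def2-SVP the class's median move is small, -0.5 kcal/mol: on a next step of this class computed alike it is the allowance that counts: 1.3 kcal/mol around the barrier at B3LYP/def2-SVP with the median added, as in eight of ten or more of these steps.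

For this step too the sum came within the allowance: 73.8 kcal/mol, 0.6 kcal/mol from its barrier at B3LYP-D3(BJ)/def2-SVP; without the median added the miss is 0.1 kcal/mol; this step is itself among the 256 steps counted.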